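I begin with the drawing: `C/[C:7](C(=O)C(F)(F)F)=[S+:1]\[O-:8].FC(F)C[C:9]#[CH:5]>>C[C@@:7]1(C(=O)C(F)(F)F)[S:1][O:8][C:9](CC(F)F)=[CH:5]1`. I name the two molecules: partner A is `C/[C:7](=[S+:1]\[O-:8])C(=O)C(F)(F)F`, which bears S1, C7 and O8, and partner B is `[CH:5]#[C:9]CC(F)F`, which bears C5 and C9. C7 carries a methyl group and a trifluoroacetyl group, and it is double-bonded to S1. S1 carries O8, with a formal plus charge on S1 and a formal minus charge on O8. On the other molecule, C5 is the alkyne end with one hydrogen. C9 carries a methylene group, and that methylene group carries a difluoromethyl end.

The step drawn here, read from left to right, is a 1,3-dipolar cycloaddition of a sulfine (a thiocarbonyl oxide) to an alkyne. This sulfine has two forms, and this step starts from the one with the larger group on carbon across from the oxygen; its barrier and reaction energy count from that form alone.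

Now I read the changes. Two bonds form: C7-C5 and O8-C9. The product ring holds five atoms: C7, S1, O8, C9 and C5. C7-S1 drops to a single bond. The triple bond C5-C9 ends as a double bond. S1-O8 is drawn single on both sides. Three questions are open. How far apart are the new partners at the saddle point? How far has each bond come there? What does reaching that point cost?

I take distances next. The optimised structure has 2.16 Å for C7-C5 and 2.21 Å for O8-C9 at the transition state. The ring ends with a C7-C5 distance of 1.52 Å at the product end of the path and an O8-C9 distance of 1.36 Å.

Distances alone leave the bonding open, so I turn to bond orders. Here, by bond order is meant the Wiberg bond order in the IAO basis, by charge the IAO charge, at B3LYP-D3(BJ)/def2-SVP. C7-C5 has made 37% of its change in bond order at the transition state, and O8-C9 has made 26% of its change in bond order. The two forming bonds have made 31% of their change in bond order on average. I place the point on the path: the saddle point is early, and the path runs in one stage.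

What about the bonds already drawn? The same structure has C7-S1 with a bond order of 1.23 at the transition state, C5-C9 with a bond order of 2.44 and S1-O8 with a bond order of 1.17.

Which partner gives electrons? Partner B has given up 0.10 e of charge at the transition state, and partner A has taken up 0.10 e of charge at the transition state. Which orbital pairing goes with that flow? The gap from the HOMO of partner A to the LUMO of partner B at B3LYP-D3(BJ)/def2-SVP, 8.3 eV, is larger than the gap from the HOMO of partner B to the LUMO of partner A at B3LYP-D3(BJ)/def2-SVP, 3.9 eV.

Energies come next. For these I fix the convention: unless something else is named, an energy here is an electronic energy at ωB97M-V/def2-TZVP on geometries from B3LYP-D3(BJ)/def2-SVP in the gas phase and a barrier is counted from the complex of the two partners. What does it cost to bend each partner into shape? The electronic distortion energy of partner A at B3LYP-D3(BJ)/def2-SVP in the gas phase, 17.5 kcal/mol, is larger than that of partner B, 10.6 kcal/mol. Against that cost stands an electronic interaction energy of -16.2 kcal/mol between the two distorted partners at the transition state at B3LYP-D3(BJ)/def2-SVP in the gas phase.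

How high is the climb? The calculation gives a barrier of 28.8 kcal/mol at ωB97M-V/def2-TZVP//B3LYP-D3(BJ)/def2-SVP in the gas phase, in electronic energy, above the complex of the two partners.

Where does the step end? I finish with a reaction energy of -44.3 kcal/mol at ωB97M-V/def2-TZVP//B3LYP-D3(BJ)/def2-SVP in the gas phase, in electronic energy, between the minima at the two ends of the path.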